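In `COC[C:7](=[CH2:3])[CH2:6][S@@+:9](C)[CH-:1]C(=O)OC` the negatively charged carbon C1 carries an ester group and is bonded to the positively charged sulfur S9, which also bears a methyl group. S9 is bonded to the methylene carbon C6. C6 is bonded to C7, which bears a methoxymethyl group and a double bond to the terminal methylene carbon C3. The reaction as drawn is `COC[C:7](=[CH2:3])[CH2:6][S@@+:9](C)[CH-:1]C(=O)OC>>COC[C:7]([CH2:3][C@@H:1](C(=O)OC)[S:9]C)=[CH2:6]`. The step drawn here, read from left to right, is a [2,3]-sigmatropic rearrangement of an allylic sulfonium or ammonium ylide. In the drawing, C3-C1 forms and C6-S9 breaks, while C7-C6 rises to a double bond and C3-C7 drops to a single bond. The product is a neutral sulfide: S9 keeps its methyl group and is now bonded to C1, which keeps the ester group.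

How high should the barrier be? The forecaster reasoned that the chain from C1 through S9, C6 and C7 to C3 would be already set up for the new bond. It reasoned that the bond from C6 to the positive sulfur would be weak, with sulfur an excellent leaving group. The forecaster thought the ester group on C1 would delocalise the charge and make that carbon less nucleophilic. That should raise the barrier. The reaction energy should be negative because a charge-separated reactant would be high in energy and a neutral sulfide would not. The forecaster reasoned that losing the conjugation of the ester with C1 would temper that gain.

What follows is electronic energy at ωB97M-V/def2-TZVP on geometries from B3LYP-D3(BJ)/def2-SVP in the gas phase, with each barrier counted from the reactant at its lowest located minimum, wherever nothing else is named. The calculation gives a 14.6 kcal/mol barrier at ωB97M-V/def2-TZVP//B3LYP-D3(BJ)/def2-SVP in the gas phase, in electronic energy, above the reactant at its lowest located minimum. The blind forecast of 14.0 kcal/mol for the barrier in electronic energy above the reactant at its lowest located minimum at ωB97M-V/def2-TZVP//B3LYP-D3(BJ)/def2-SVP in the gas phase proved 0.6 kcal/mol too low, which counts as a hit.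

The saddle point can also be priced by other methods. Across the set, with the saddle point and the minima on both sides kept as optimised at B3LYP-D3(BJ)/def2-SVP, the barrier in electronic energy above the reactant at its lowest located minimum in the gas phase comes to 6.6 kcal/mol at B3LYP-D3(BJ)/def2-SVP, 14.2 kcal/mol at M06-2X/def2-TZVP, 9.2 kcal/mol at PBE0-D3(BJ)/def2-SVP, 14.4 kcal/mol at ωB97X-D/def2-TZVP and 14.6 kcal/mol at ωB97M-V/def2-TZVP. One comparison starts at the method of the geometry: from B3LYP-D3(BJ)/def2-SVP to PBE0-D3(BJ)/def2-SVP//B3LYP-D3(BJ)/def2-SVP the barrier, counted from the reactant at its lowest located minimum, rises by 2.6 kcal/mol; both barriers are in electronic energy in the gas phase. A second has the same start: from B3LYP-D3(BJ)/def2-SVP to M06-2X/def2-TZVP//B3LYP-D3(BJ)/def2-SVP the barrier, counted from the reactant at its lowest located minimum, rises by 7.6 kcal/mol; both barriers are in electronic energy in the gas phase. In the third, from B3LYP-D3(BJ)/def2-SVP to ωB97X-D/def2-TZVP//B3LYP-D3(BJ)/def2-SVP the barrier, counted from the reactant at its lowest located minimum, rises by 7.8 kcal/mol; both barriers are in electronic energy in the gas phase.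

The step ends at the sulfide. The path has a reaction energy of -41.1 kcal/mol at B3LYP-D3(BJ)/def2-SVP in the gas phase, in electronic energy, between the minima at the two ends of the path. It also has a reaction energy of -40.6 kcal/mol at ωB97M-V/def2-TZVP//B3LYP-D3(BJ)/def2-SVP in the gas phase, in electronic energy, between the minima at the two ends of the path. The step shows a reaction energy of -36.5 kcal/mol at ωB97M-V/def2-TZVP//B3LYP-D3(BJ)/def2-SVP in the gas phase, in electronic energy, between the reactant and the product, each at its lowest located minimum. The blind forecast of -40.0 kcal/mol for the reaction energy in electronic energy between the reactant and the product, each at its lowest located minimum at ωB97M-V/def2-TZVP//B3LYP-D3(BJ)/def2-SVP in the gas phase proved 3.5 kcal/mol too low.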